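`Brc1ccc([C:8]([CH2:4][O:1][CH:2]=[CH2:6])=[CH2:7])cc1`

The ring in which the bonds change has six atoms, C6, C2, O1, C4, C8 and C7, and at the transition state it has the shape of a chair. The reactant is `[CH2:6]=[CH:2][O:1][CH2:4][C:8](=[CH2:7])c1ccc(Br)cc1`, an ether whose oxygen O1 is bonded to two carbons. On one side stands C2, which bears one hydrogen and is double-bonded to the methylene end C6. On the other side stands the methylene carbon C4, which is joined to C8. C8 is double-bonded to a second methylene end, C7, and also carries an aryl group: a benzene ring with a bromine atom para to C8. C6 and C7 are the two ends of the open chain of reacting atoms, and the reactant has no bond between them. The aryl group is the one substituent on these six atoms; all the others are hydrogens.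

In a single step, C6-C7 forms as a new carbon-carbon bond and O1-C4 breaks. In the same step, C2-O1 rises to a double bond and C4-C8 rises to a double bond, while C6-C2 drops to a single bond and C8-C7 drops to a single bond. The product is `[CH2:4]=[C:8]([CH2:7][CH2:6][CH:2]=[O:1])c1ccc(Br)cc1`, an aldehyde. C2 keeps its hydrogen and is its carbonyl carbon, with O1 as the carbonyl oxygen. C6 and C7 are the two methylene groups of the chain that links C2 to C8. C8 still bears the aryl group, with the bromine atom para to it, and C4 is the methylene end of the double bond at C8.

This reaction's class has a card, which rests on 55 reactions of our own computing; each is, as drawn, a Claisen-type [3,3]-sigmatropic rearrangement of an allyl vinyl or allyl aryl ether, sulfide or amine, and has a path that joins its two ends; all of them are computed here along the path that passes through a chair-shaped saddle point, and start from a 5-substituted allyl vinyl ether. The level is ωB97M-V/def2-TZVP//B3LYP-D3(BJ)/def2-SVP in the gas phase, the energies are electronic, and a barrier counts from the minimum at the reactant end of the path. The card's barriers have a median of 30.3 kcal/mol; eight of ten lie between 26.8 kcal/mol and 32.8 kcal/mol. The card's test on itself: each member is left out in turn and given the median of the others; the mean absolute error is 1.9 kcal/mol, and 62% of the estimates lie within two kcal/mol. This reaction's own estimate, made without it, is 30.3 kcal/mol. Computed for this reaction itself, the barrier is 31.1 kcal/mol. Among the card's barriers this one lies inside the span that holds eight of ten. The estimate is 0.8 kcal/mol too low; this miss is smaller than the card's mean error, 1.9 kcal/mol. At the saddle point, for C6-C7 eight of ten of the card's reactions have 2.24 Å to 2.38 Å, the card estimates 2.33 Å, and the calculation gives 2.29 Å; for O1-C4 eight of ten of the card's reactions have 1.82 Å to 1.93 Å, the card estimates 1.90 Å, and the calculation gives 1.87 Å. As judged by how far its bonds have changed, the saddle point is central.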